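`C/[CH:5]=[C:7](/N)[N:9]=[C:1](N)N`

A methyl group sits on C5, an amino group on C7 and two amino groups on C1 in the step drawn as `C/[CH:5]=[C:7](/N)[N:9]=[C:1](N)N>>C[CH:5]1[N:9]2[C:1](N)(N)[C:7]21N`. The class of this step gathers steps that start from one molecule, drawn from a public data set and recomputed alike, in each of which, as here, a carbon-carbon bond forms, a carbon-nitrogen bond forms, a carbon-carbon double bond becomes a single bond and a carbon-nitrogen double bond becomes a single bond. In the steps of one class the same bonds change and the same ones share an atom; the members have at most 9 non-hydrogen atoms. The reactant is one open-chain neutral molecule. Its four reacting atoms run in the sequence C5, C7, N9, C1, with a double bond at each end of that chain and a single bond in the middle. C5 also carries one hydrogen, and N9 carries nothing beyond its two links in the chain. C1 and C7 bear no hydrogen. Both new bonds link atoms of this chain: C1-C7 forms and C5-N9 forms. In the same step C7-C5 drops to a single bond and C1-N9 drops to a single bond. At the saddle point the reacting atoms form a ring of four atoms. The product is an isomer of the reactant, a bicyclic molecule built from two three-membered rings that have C7 and N9 in common, the one closed by C5 and the other by C1. N9 now bears three carbons, C1, C5 and C7, and no other group. C7 now bears C1, C5, N9 and its amino group. C1 carries N9, C7 and two amino groups, and C5 carries N9, C7, the methyl group and its hydrogen. Barriers from the minimum at the reactant end of the path, in electronic energy, in the gas phase, on geometries optimised at B3LYP-D3(BJ)/def2-SVP. Between M06-2X/def2-TZVP and ωB97M-V/def2-TZVP this step's barrier moves by -1.0 kcal/mol: from 87.0 kcal/mol to 86.0 kcal/mol. Its class, 91 steps computed alike, has a median of -1.3 kcal/mol for that change, with eight of ten from -2.8 kcal/mol to +0.5 kcal/mol: this step lies inside that span. The class's median move, -1.3 kcal/mol, is smaller than the allowance, so it is the allowance that counts; what carries over to a next step computed alike is the barrier at M06-2X/def2-TZVP plus the class's median, with an allowance of 1.8 kcal/mol, as an estimate of the barrier at ωB97M-V/def2-TZVP: in the class itself that held for eight of ten or more of the steps. Taken as it is, this step's barrier at M06-2X/def2-TZVP misses the one at ωB97M-V/def2-TZVP by 1.0 kcal/mol; with the median added the sum reads 85.7 kcal/mol and misses by 0.3 kcal/mol: within the allowance. This step belongs to the 91 steps counted.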